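Groups on the reacting atoms, straight off the drawing `C[C:7](C)=[CH:6]F.Fc1cc(F)cc([C:4](=[O:8])[O:2][OH:1])c1>>C[C:7]1(C)[C@H:6](F)[O:1]1.Fc1cc(F)cc([C:4]([OH:8])=[O:2])c1`: C7 carries two methyl groups, C6 carries a fluorine and a hydrogen, and C4 carries a benzene ring with fluorines at both meta positions.

As drawn, from left to right, this step is an epoxidation of an alkene by a peracid (the Prilezhaev reaction).

Left side, two molecules. The alkene `C[C:7](C)=[CH:6]F` has its double bond between C7 and C6. The peracid `[O:8]=[C:4]([O:2][OH:1])c1cc(F)cc(F)c1` has a chain running out from the ring: C4 holds O8 as its carbonyl oxygen, O2 links C4 to O1, and O1 ends in H1. Right side, also two molecules. The epoxide `CC1(C)O[C@H]1F` has a three-membered ring of two carbons and one oxygen. The other product `O=C(O)c1cc(F)cc(F)c1` is the carboxylic acid with the same fluorinated ring.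

New on the product side are C7-O1 and C6-O1, both to the same oxygen, and H1-O8. Gone are O1-O2 and O1-H1. O1 passes from O2 to the two alkene carbons, and H1 passes from O1 to O8. C7-C6 drops to a single bond. O2-C4 rises to a double bond, and C4-O8 drops to a single bond. Note the swap of roles: O8, the carbonyl oxygen of the peracid, is the hydroxyl oxygen of the acid, and O2 is the acid's carbonyl oxygen. In the epoxide, C6 bears the ring oxygen, the fluorine and the hydrogen, and it is drawn with one definite configuration.

The geometries come from B3LYP-D3(BJ)/def2-SVP and stay the same at both levels; the comparison is of electronic energies in the gas phase; a reaction energy is the difference between the separate, relaxed molecules of the two sides.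

From B3LYP-D3(BJ)/def2-SVP to ωB97M-V/def2-TZVP this step's reaction energy goes from -56.8 kcal/mol to -58.7 kcal/mol; the shift is -1.9 kcal/mol.

Within the class, over 503 counted steps, the shift has its median at -2.0 kcal/mol; -2.8 kcal/mol to -1.4 kcal/mol holds eight of ten; this step, one of those counted, lies inside that span.

For a further step in this class, take 2.0 kcal/mol off the value at B3LYP-D3(BJ)/def2-SVP, and the result estimates that step's reaction energy at ωB97M-V/def2-TZVP, give or take 0.8 kcal/mol (how far that span reaches from its median); the margin is on the shift between the two levels alone, not on how accurate either level is.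

Worked on this step, -56.8 kcal/mol less 2.0 kcal/mol makes -58.8 kcal/mol; the calculation at ωB97M-V/def2-TZVP has -58.7 kcal/mol; the difference, 0.1 kcal/mol, is inside the margin.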